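Start with the groups at the reacting atoms, as drawn: `C[CH:9]=[N+:7]=[N-:4].C/[N:2]=[CH:6]/CC(F)F>>C[C@@H:9]1[N:7]=[N:4][N:2](C)[C@@H:6]1CC(F)F`. The step drawn here, read from left to right, is a 1,3-dipolar cycloaddition of a diazo compound to an imine. The diazo partner, `C[CH:9]=[N+:7]=[N-:4]`, is diazoethane: C9 carries a methyl group and one hydrogen, and from it the chain runs through N7, formally positive, to N4, formally negative. The imine, `C/[N:2]=[CH:6]/CC(F)F`, has a methyl group on N2, while C6 carries one hydrogen and a methylene group. Beyond that methylene lies a difluoromethyl end, outside the reacting atoms. Two bonds form: C9-C6 joins the diazo carbon to the imine carbon, and N4-N2 joins the terminal diazo nitrogen to the imine nitrogen. C9-N7 drops to a single bond, and C6-N2 drops to a single bond. New in `C[C@@H:9]1[N:7]=[N:4][N:2](C)[C@@H:6]1CC(F)F` is a five-membered ring, uncharged as drawn, with three adjacent nitrogens and two neighbouring stereocentres, C9 and C6; N2 now bears three single bonds. On geometries from B3LYP-D3(BJ)/def2-SVP throughout: electronic energies in the gas phase, with barriers from the separated molecules. 17.7 kcal/mol at M06-2X/def2-TZVP, 16.1 kcal/mol at ωB97M-V/def2-TZVP: this step's barrier moves by -1.6 kcal/mol between the two. Among the 68 steps of its class computed alike the median move is -1.8 kcal/mol; between -2.4 kcal/mol and -0.9 kcal/mol lie eight of ten: this step lies inside that span. For a next step of this class computed alike, add the class's median to its barrier at M06-2X/def2-TZVP and allow 0.9 kcal/mol either way for the barrier at ωB97M-V/def2-TZVP: eight of ten or more of the counted steps lay inside. Left as it stands, this step's 17.7 kcal/mol at M06-2X/def2-TZVP lies 1.6 kcal/mol from its barrier at ωB97M-V/def2-TZVP; the class's median added gives a sum of 15.9 kcal/mol, 0.2 kcal/mol away: within the allowance. The 68 steps counted include this step.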